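Start from the drawing. Partner A is `C[N-:7][N+:4]#[C:3]C(F)(F)F`, which bears C3, N4 and N7, and partner B is `[CH2:6]=[C:9](C)C`, which bears C6 and C9. C3 carries the trifluoromethyl group, N7 carries a methyl group and the formal negative charge, and N4 between them carries the formal positive charge. On the alkene, C9 holds two methyl groups and C6 is the plain methylene end. The product `C[N:7]1[N:4]=[C:3](C(F)(F)F)[CH2:6][C:9]1(C)C` is a five-membered ring. To get there, C3-C6 forms and N7-C9 forms. The drawn triple bond C3-N4 drops to a double bond, and C6-C9 drops to a single bond.

What would one expect from this alone? The forecaster reasoned that the trifluoromethyl group pulls electron density out of the three-atom unit and makes C3 its electrophilic end. It reasoned that the two methyl groups on C9 push density onto C6, so that C6 should be the nucleophilic end of the alkene. C3 was therefore expected to reach for C6 ahead of the other contact, with N7-C9 expected to trail as the charge-recombining part of the event. The forecaster thought the climb should come mainly from bending the linear partner and twisting the alkene. It judged the two partners to be well paired electronically, so the climb from the encounter complex should stay small.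

Now the geometry of the saddle point, where the reacting atoms make a ring of five. The optimised structure has 2.27 Å for C3-C6 and 2.65 Å for N7-C9 at the transition state. On the carbon-carbon contact, the forecast of 2.20 Å for C3-C6 came out 0.07 Å too short, which counts as a hit. The forecast of 2.65 Å for N7-C9 came out exactly right, which counts as a hit.

How far has each bond come? A note on definitions: the bond orders are of Wiberg's kind, in the IAO basis, at B3LYP-D3(BJ)/def2-SVP. In those terms C3-C6 has covered 25% of the way to its product bond order at the transition state, and N7-C9 has covered 14% of the way to its product bond order. The blind forecast that C3-C6 would be further along than N7-C9 at the transition state has the numbers leaning in its favour: they put C3-C6 ahead, though not by enough on every measure for a firm call. For the sequence over the whole path, along the path C3-C6 changes before N7-C9, and the path runs in one stage.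

What does bending each partner cost? Convention for every energy in these notes: unless something else is named, an energy here is an electronic energy at ωB97M-V/def2-TZVP on geometries from B3LYP-D3(BJ)/def2-SVP in the gas phase, and a barrier is counted from the complex of the two partners. The split of the climb says that the 10.8 kcal/mol of electronic energy to distort partner A, the 3.6 kcal/mol of electronic energy to distort partner B and the electronic interaction energy of -12.3 kcal/mol between them add up to the barrier of 2.1 kcal/mol in electronic energy above the separated molecules at B3LYP-D3(BJ)/def2-SVP in the gas phase.

How high is the climb from the complex? The calculation gives a barrier in electronic energy above the complex of the two partners at ωB97M-V/def2-TZVP//B3LYP-D3(BJ)/def2-SVP in the gas phase that comes to 11.1 kcal/mol. Regarding that height, the blind forecast of 11.0 kcal/mol for the barrier in electronic energy above the complex of the two partners at ωB97M-V/def2-TZVP//B3LYP-D3(BJ)/def2-SVP in the gas phase came out 0.1 kcal/mol too low, which counts as a hit. Where does the step end? The ring closure finishes with a reaction energy in electronic energy between the minima at the two ends of the path at ωB97M-V/def2-TZVP//B3LYP-D3(BJ)/def2-SVP in the gas phase that comes to -70.6 kcal/mol.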